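Student: In this acylsilane, what does each side of the step look like, and which bonds change when silicon ends up on oxygen?

Tutor: Let us go slowly, with the whole step in front of us and the groups on the reacting atoms as our starting point: `C[Si:7](C)(C)[C:4](c1ccc(Cl)cc1)=[O:2]>>C[Si:7](C)(C)[O:2][C:4]c1ccc(Cl)cc1`.

As drawn, from left to right, this step is a 1,2-shift of silicon from carbon to oxygen in an acylsilane.

On the left stands `C[Si:7](C)(C)[C:4](=[O:2])c1ccc(Cl)cc1`. Its carbonyl carbon, C4, carries the trimethylsilyl group through Si7, and its other substituent is a benzene ring with a chlorine atom para to C4. The three methyl groups on Si7 make up that silyl group, and the fourth bond of Si7 runs to C4. O2 is the carbonyl oxygen, a terminal atom on this side.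

On the right stands `C[Si:7](C)(C)[O:2][C:4]c1ccc(Cl)cc1`, a siloxycarbene. Now take the changes atom by atom. Si7-O2 is the new bond on the product side, and O2 stands between silicon and carbon there. Si7-C4 is lost. The C4-O2 double bond drops to a single bond. C4 is drawn on the right with two bonds and no hydrogen, and this is the carbene carbon. Each side of the arrow is a single neutral molecule, and the two molecules are isomers, built from the same atoms.

The two reaction energies told here are taken between the reactant and the product, each at its lowest located minimum, as the product side's energy less the reactant side's; geometries, harmonic frequencies and energies are all computed at B3LYP-D3(BJ)/def2-SVP in the gas phase; in this class one molecule becomes another.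

This step has an electronic reaction energy of 27.9 kcal/mol; with zero-point energy it stands at 27.1 kcal/mol: a correction of -0.8 kcal/mol.

The correction is a change in zero-point energy, the energy that every vibration keeps even at absolute zero: as many molecules leave as entered, and what changes is how stiff the vibrations are.

Taking every class together, over 14,077 computed steps in which one molecule becomes another, none larger than 26 non-hydrogen atoms, the median correction is 0.0 kcal/mol, four in five from -0.9 kcal/mol to +1.8 kcal/mol; for any such step of a class not counted here the electronic reaction energy stands as the estimate; margin 1.8 kcal/mol.

Among 105 counted steps of this class the median correction is -0.7 kcal/mol; -0.9 kcal/mol to -0.3 kcal/mol holds four in five; this step lies inside that range.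

On a further step of the class the estimate of the reaction energy with zero-point energy is its electronic reaction energy less 0.7 kcal/mol, give or take 0.4 kcal/mol, as far as that range reaches from the median; it is the correction's spread that the margin measures: how accurate the reaction energy is at this level is another matter.

On this step the coarser rule adds nothing: 27.9 kcal/mol against 27.1 kcal/mol computed, 0.8 kcal/mol apart, inside the coarser rule's margin of 1.8 kcal/mol.

With the class known, 27.9 kcal/mol less 0.7 kcal/mol comes to 27.2 kcal/mol, which leaves 0.1 kcal/mol to the computed 27.1 kcal/mol, inside the class's margin of 0.4 kcal/mol; here the class's rule comes nearer.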